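`Clc1ccc[c:6](-[c:8]2[n:5](-[c:3]3[c:2](ccc(F)[cH:4]3)F)[c:1](=S)[nH]n2)c1`

A benzene ring with a pair of fluorines hangs by the single bond N5-C3 from a triazole ring in `Clc1ccc[c:6](-[c:8]2[n:5](-[c:3]3[c:2](ccc(F)[cH:4]3)F)[c:1](=S)[nH]n2)c1`, compound P. The triazole also holds a benzene ring with a chlorine, joined through C8-C6.

A neural network potential named OrbMol v2 gave the geometries and energies. Read each molecule outward from its joining bond, taking the atoms that flank it first. Of the four atoms beside the axis of compound P, C2 bears a fluorine, C4 bears a hydrogen, C8 bears an aryl ring and C1 bears a sulfur substituent. Going through the plane brings C8 of compound P past C4 and C1 past C2. The angle between the two ring planes of compound P moves from about 75° through 8° in the transition state to about 75°. C8-C6 of compound P turns as well on the way. Where C8 of compound P passes C4, the nearest approach is C6···H4 at 2.16 Å. The step, each time, is a turn around the bond between two aromatic rings, through the flat form.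

The next molecule swaps the triazole for an imidazole ring. In `c1c[c:10](F)[c:9]([cH:16]c1)-[c:13]1[c:15](-[c:12]2ccc(S(=O)(C)=O)cc2)[nH]c([n:14]1)C(F)(F)F`, compound Q, that imidazole meets a fluorinated benzene ring at C13-C9. It also carries a trifluoromethyl group, and at C15 it holds a benzene ring with a methylsulfonyl group on the far side, joined through C12-C15. Around C13-C9 of compound Q, N14 is bare, C15 bears an aryl ring, C16 bears a hydrogen and C10 bears a fluorine. In the flat form of compound Q C15 lines up with C16, and N14 with C10. The twist about C13-C9 of compound Q goes from about 55° in the first minimum to 0° in the transition structure and to about 55° in the second minimum. A turn about C12-C15 of compound Q comes with the motion. At the saddle point, where C15 of compound Q meets C16, C12···H16 is down to 2.39 Å. The potential imitates ωB97M-V/def2-TZVPD.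

The last molecule is an imidazole again, this time joined through its ring nitrogen. In `CS[c:23]1[c:24](-[n:22]2[cH:21]nc(-c3ccc(F)cc3)[c:17]2-[c:20]2ccncc2)[cH:19]ccc1`, compound R, N22-C24 ties the imidazole to a benzene ring with a methylthio group on C23. A pyridine ring sits on the imidazole through C17-C20, and a fluorinated benzene ring sits on the next carbon round. Next to the axis of compound R, C23 bears a sulfur substituent, C19 bears a hydrogen, C17 bears an aryl ring and C21 bears a hydrogen. In the flat form of compound R C17 lines up with C19, and C21 with C23. At the transition state the twist of one ring against the other of compound R comes to 2°; it is about 75° in the first minimum and about 75° in the second minimum. At the transition state, where C17 of compound R meets C19, C20···H19 is down to 2.15 Å.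

With all of these side by side, how do the barriers rank? Barriers count from the starting form, in gas-phase electronic energy. The triazole case gives a barrier of 24.7 kcal/mol for compound P. A single starting conformer stands behind each barrier. The end of compound P lies at 0.2 kcal/mol against the start, which counts as level. The path of the fluorinated ring on the imidazole gives a saddle point 4.7 kcal/mol above the start for compound Q. The end of compound Q lies at 0.0 kcal/mol against the start, which counts as level. Each molecule has a single computed saddle point here, and more may exist. The path through N22-C24 gives a 16.7 kcal/mol barrier for compound R. End minus start of compound R is 0.1 kcal/mol, too little to call one the lower. The molecules differ in more than the groups next to the axis. Keep the pyridine, chlorinated and methylsulfonyl rings in view when you set the values in a row. Ranked by rising barrier: compound Q, compound R, compound P.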